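Start with what sits on the reacting atoms in `O=[c:3]1[o:5][c:2](-c2ccc(Br)cc2)[n:6][n:7]1C1CC1>>O=[C:3]=[O:5].Brc1ccc([C:2]#[N+:6][N-:7]C2CC2)cc1`. C2 carries a phenyl ring with a bromine para to the point of attachment, N7 carries a cyclopropyl group, and C3 carries an exocyclic oxygen as a carbonyl group. The step drawn here, read from left to right, is a loss of carbon dioxide from a 1,3,4-oxadiazol-2(3H)-one to a nitrile imine.

What kind of ring are you looking at? It has five members: C2, O5, C3, N7 and N6, with O5 between the two carbons and the two nitrogens bonded to each other. C2 and N6 share a double bond in the ring, and you will find no formal charge anywhere on the reactant.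

Which bonds have to go? Two ring bonds break, C2-O5 and N7-C3, and you can see at once that this cuts the ring into two molecules. What does the first of them look like? C3 leaves with O5 and the carbonyl oxygen, and C3-O5 rises to a double bond, which gives C3 two double bonds to oxygen. And the second? It is an open chain, and you read its new features straight from the drawing: C2-N6 is now a triple bond, C2 now bears the bromophenyl group and that triple bond alone, N6 bears a formal positive charge, and N7 bears a formal negative charge.

Geometries from B3LYP-D3(BJ)/def2-SVP; on them electronic energies in the gas phase, barriers from the reactant at its lowest located minimum. 55.5 kcal/mol at B3LYP-D3(BJ)/def2-SVP, 62.0 kcal/mol at ωB97M-V/def2-TZVP: this step's barrier moves by +6.5 kcal/mol between the two. The median move among 111 steps of its class computed alike is +5.7 kcal/mol; between +5.0 kcal/mol and +6.7 kcal/mol fall eight of ten moves: this step lies inside that span. A next step of this class computed alike: its barrier at B3LYP-D3(BJ)/def2-SVP plus the class's median, give or take 1.0 kcal/mol, is what to expect at ωB97M-V/def2-TZVP: it held in eight of ten or more of these steps. The bare distance between this step's two barriers is 6.5 kcal/mol; adding the median gives 61.2 kcal/mol and leaves 0.8 kcal/mol: within the allowance. None of the 111 steps counted is this step.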